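In the ethyl member, `[CH2:9]=[N+:8]([O-:1])CC`, an ethyl group stands on N8; in the phenyl member, `[CH2:9]=[N+:8]([O-:1])c1ccccc1`, a phenyl group stands on the same atom. Nothing else differs between the two reactions. N8 is the middle atom of the chain O1, N8, C9 and is bonded to both ends. The partner in both reactions is `[CH2:2]=[CH:7]CC#N`, whose double bond C2-C7 carries a cyanomethyl group on C7. The whole change for the ethyl member reads `CC[N+:8](=[CH2:9])[O-:1].N#CC[CH:7]=[CH2:2]>>CC[N:8]1[CH2:9][CH2:2][C@@H:7](CC#N)[O:1]1`. Two bonds form, C9-C2 and O1-C7, and they close a ring of five atoms. C2-C7 drops to a single bond, and C9-N8 drops to a single bond. N8 itself gains no new bond, while its neighbours O1 and C9 each gain one, so the varied group stands directly beside both new bonds.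

The forecaster reasoned that the filled orbital of the nitrone would reach into the empty orbital of the alkene, so more electron density at O1 and C9 should help. The forecaster thought the ethyl group would push density toward those two atoms. The phenyl group was thought to spread the pi system of the nitrone into its ring. That should stabilize the separated molecule; the forecaster mistakenly thought it should also lower the donating orbital, whereas such conjugation mainly lowers the empty orbital of the nitrone. The forecaster argued that part of this stabilization would be lost again at the transition state. The forecaster concluded that the ethyl member should have the lower barrier; it guessed the size of the gap as well.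

Unless something else is named, an energy here is an electronic energy at ωB97M-V/def2-TZVP on geometries from B3LYP-D3(BJ)/def2-SVP in the gas phase, and a barrier is counted from the separated molecules. Each member's transition state is the endo one; the exo paths are not compared here. The blind forecast that the ethyl member would have the lower barrier does not hold: the barrier in electronic energy above the separated molecules at ωB97M-V/def2-TZVP//B3LYP-D3(BJ)/def2-SVP in the gas phase for the ethyl member, 11.4 kcal/mol, is higher than that for the phenyl member, 8.8 kcal/mol. As to the size of the gap, the blind forecast of 3.0 kcal/mol for the gap by which the ethyl member would lie below the other, both barriers taken in electronic energy above the separated molecules at ωB97M-V/def2-TZVP//B3LYP-D3(BJ)/def2-SVP in the gas phase, came out 5.6 kcal/mol too large. In the calculation, the barrier in electronic energy above the separated molecules at ωB97M-V/def2-TZVP//B3LYP-D3(BJ)/def2-SVP in the gas phase of the phenyl member lies 2.6 kcal/mol below that of the ethyl member.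

The two forming bonds come next, each read at its transition state. Bond orders are Wiberg bond orders in the IAO basis, at B3LYP-D3(BJ)/def2-SVP. The ethyl member shows C9-C2 at 2.14 Å and O1-C7 at 2.13 Å at the transition state of the ethyl member. The phenyl member shows C9-C2 at 2.14 Å and O1-C7 at 2.19 Å at the transition state of the phenyl member. The transition state is early in both members. The two members are about the same in the C9-C2 distance, the share of its change in bond order that C9-C2 has made and the share of its change in bond order that O1-C7 has made, all at the transition state. The bond from the oxygen end is the one to compare directly: O1-C7 at the transition state of the phenyl member, 2.19 Å, is longer than that bond at the transition state of the ethyl member, 2.13 Å.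

At the product end of the step, the reaction energy in electronic energy between the separate, relaxed molecules of the two sides at ωB97M-V/def2-TZVP//B3LYP-D3(BJ)/def2-SVP in the gas phase for the phenyl member, -40.4 kcal/mol, is lower than that for the ethyl member, -36.4 kcal/mol. A second pair of barriers comes from the method of the geometries: the barrier in electronic energy above the separated molecules at B3LYP-D3(BJ)/def2-SVP in the gas phase for the phenyl member, 2.2 kcal/mol, is lower than that for the ethyl member, 5.7 kcal/mol. Does the O1-C7 distance at the transition state go along with the barrier here?

In this pair the lower barrier in electronic energy above the separated molecules at ωB97M-V/def2-TZVP//B3LYP-D3(BJ)/def2-SVP in the gas phase goes with the longer O1-C7 distance at the transition state.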